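`[H]/[N:8]=[CH:9]/[O:3][CH2:4]CC#N`

Question: what does replacing the cyanomethyl group on C4 by a carbamoyl group do to the barrier and to the transition state when C4 is handed from O3 to N8?

Both reactants hold the same chain of reacting atoms: N8 is doubly bonded to C9, C9 is singly bonded to O3, and O3 carries the methylene carbon C4. In the cyanomethyl member, `[H]/[N:8]=[CH:9]/[O:3][CH2:4]CC#N`, C4 bears a further methylene group and only behind that the cyano group. In the carbamoyl member, `[H]/[N:8]=[CH:9]/[O:3][CH2:4]C(N)=O`, the amide carbonyl carbon is bonded to C4 itself. The group that varies sits on C4, the atom that takes part in both the forming and the breaking bond. In each member C4-N8 forms and C4-O3 breaks, and the reacting atoms make a ring of four atoms at the saddle point. The products are `N#CCCNC=O` and `NC(=O)CNC=O`.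

The forecaster pictured C4 at the saddle point as flattened and partly bonded to both heteroatoms. It reasoned that a carbonyl group directly on C4 could overlap with the loosened orbital there and spread out the charge. The forecaster thought that the amide hydrogens might also help O3 as that oxygen becomes more negative. The cyano group was thought to act only through a weaker inductive pull, since one would expect no conjugation with C4 from one carbon further off. From the structures one would therefore expect the carbamoyl member to have the lower barrier by a clear margin.

For the numbers, energies are given in electronic energy at ωB97X-D3/def2-TZVP in the gas phase, unless something else is named, and a barrier is counted from the reactant as the data set optimised it. The energies at ωB97X-D3/def2-TZVP are those of the data set of Grambow, Pattanaik and Green; the set checked for each saddle point that the motion of the imaginary mode fits the bonds that change and reports no path followed down from any of them; bond orders, charges and any energy named at B3LYP-D3(BJ)/def2-SVP are ours, on the data set's geometries. On which member stands where: the blind forecast that the carbamoyl member would have the lower barrier holds: the barrier in electronic energy at ωB97X-D3/def2-TZVP in the gas phase (above the reactant as the data set optimised it) for the carbamoyl member, 56.9 kcal/mol, is lower than that for the cyanomethyl member, 59.2 kcal/mol. The calculation finds that the barrier in electronic energy at ωB97X-D3/def2-TZVP in the gas phase (above the reactant as the data set optimised it) of the cyanomethyl member lies 2.3 kcal/mol above that of the carbamoyl member. On the size of that gap: the blind forecast of 3.0 kcal/mol for the gap by which the carbamoyl member would lie below the other, both barriers taken in electronic energy at ωB97X-D3/def2-TZVP in the gas phase (above the reactant as the data set optimised it), came out 0.7 kcal/mol too large, which counts as a hit.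

Now the two saddle points, bond by bond. The bond that breaks at C4 comes up next: the calculation gives that C4-O3 at the transition state of the carbamoyl member, 2.10 Å, is longer than O3-C4 at the transition state of the cyanomethyl member, 2.05 Å. For the bond that forms at C4, C4-N8 at the transition state of the carbamoyl member, 2.16 Å, and N8-C4 at the transition state of the cyanomethyl member, 2.16 Å, are about the same.

For how far the bonds have changed, by bond order is meant the Wiberg bond order in the IAO basis, at B3LYP-D3(BJ)/def2-SVP on the data set's geometries. Within the cyanomethyl member, at the transition state of the cyanomethyl member, N8-C4 is less advanced than O3-C4. Within the carbamoyl member, C4-O3 is further along than C4-N8 at the transition state of the carbamoyl member. Averaged over the two bonds, the mean share of their change in bond order that the two forming and breaking bonds have made at the transition state of the carbamoyl member, 50%, and that at the transition state of the cyanomethyl member, 49%, are about the same, and the transition state is central in both members. On how evenly the bonds change, the calculation gives that the synchronicity at the transition state of the carbamoyl member, 0.79, and that at the transition state of the cyanomethyl member, 0.82, are about the same. For the product side, the calculation gives that the reaction energy in electronic energy at ωB97X-D3/def2-TZVP in the gas phase (between the two sides as the data set optimised them) for the carbamoyl member, -19.8 kcal/mol, is lower than that for the cyanomethyl member, -17.3 kcal/mol.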